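Let us begin with what the forecaster could see, and what not. It had the two drawn structures, the list of changing bonds, and the method; it had no number of the calculation. You have the same drawings: the reactant `C/[C:1](=[N:9]/N)[CH:6]=[CH2:4]` and the product `C[C:1]1=[CH:6][CH2:4][N:9]1N`. In the reactant, C1 carries a methyl group, N9 carries an amino group, and C4 is the methylene end of the vinyl group. What changes between the two drawings? C4-N9 forms. C6-C4 drops to a single bond, C1-C6 rises to a double bond, and C1-N9 drops to a single bond. The product is a ring of four atoms as drawn.

How did the forecaster get from there to its guesses? The forecaster reasoned that the open chain is stabilised by delocalisation over its four reacting atoms and that the small ring gives this up. It expected the product to lie well above the reactant, and it therefore expected a late transition state. The forecaster judged that the methyl group would give no real help. The forecaster thought that the amino group would make N9 somewhat better at attacking C4, but it expected little polar assistance since it pictured C4 as an unactivated alkene carbon. The forecaster argued that the two chain ends would have to twist out of conjugation before the new bond pays anything back, so the barrier should be high. It also expected the forming bond to be still long at the transition state.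

The energies are electronic energies at B3LYP-D3/TZVP in the gas phase, each side as the set optimised it: the energies and the saddle point come from the RGD1 data set, which assigned the saddle point to this reaction with a trained classifier and reports no path followed from it at a DFT level. Ours are the bond orders (Wiberg, IAO basis) and the IAO charges, at B3LYP-D3(BJ)/def2-SVP on the set's geometries.

Where does the new bond stand? The optimised saddle point has C4-N9 at 1.99 Å at the transition state. On that distance, the forecast of 2.05 Å for C4-N9 was 0.06 Å too long, which counts as a hit.

What of the energies? Between reactant and product you find a reaction energy that comes to 27.9 kcal/mol. For the back reaction there is a reverse barrier above the product that comes to 19.0 kcal/mol. The forward climb comes out as a barrier of 46.9 kcal/mol above the reactant. The blind forecast of 48.0 kcal/mol for the barrier was 1.1 kcal/mol too high, which counts as a hit.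

How do the four reacting atoms look in bond-order terms? The new bond shows a bond order of 0.59 for C4-N9 at the transition state. Around the ring of four reacting atoms come a bond order of 1.29 for C6-C4, a bond order of 1.53 for C1-C6 and a bond order of 1.29 for C1-N9. Expressed as a share, C4-N9 has made 57% of its change in bond order. Now to the position of the saddle point: the blind forecast that the transition state would be late does not hold: the saddle point is central.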